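In `O=[N+]([O-])c1cccc(-[c:2]2[n:3][n:4][cH:7][n:1][n:8]2)c1.CO[C:9]#[CH:5]>>CO[C:9]1=[CH:5][C@@:2]2(c3cccc([N+](=O)[O-])c3)[N:3]=[N:4][C@@H:7]1[N:1]=[N:8]2`, the bonds to be made are C2-C5 and C7-C9, each joining a ring carbon of the azine to a carbon of the alkyne. As drawn, from left to right, this step is a Diels-Alder reaction of an azine with an alkyne. The azine is a six-membered ring of four nitrogen atoms and two carbon atoms, in which C2 and C7 stand opposite each other and the nitrogens pair up as N3-N4 and N1-N8. C2 carries a phenyl ring with a nitro group meta to the point of attachment, and C7 carries a hydrogen. The alkyne is methoxyethyne: C9 carries the methoxy group through its oxygen, and the terminal carbon C5 carries a hydrogen. As drawn, C5 joins the aryl-bearing C2, and the methoxy-bearing C9 joins the hydrogen-bearing C7. C5-C9 is a triple bond in the alkyne and a double bond in the product. In the azine ring, C2-N3, C2-N8, N4-C7 and N1-C7 each drop to a single bond, while N3-N4 and N1-N8 each rise to a double bond. C2 and C7 become the bridgeheads of a bicyclic product, each with four single bonds, and three two-atom bridges link them: N3-N4, N1-N8 and C5-C9. The structures are the gas-phase ones throughout, and a solvent model is laid on them in single-point calculations; every barrier here is an electronic energy at B3LYP-D3(BJ)/def2-SVP; barriers are heights above the separated molecules. For this step the calculation gives a barrier of 13.7 kcal/mol in a conductor-like polarizable continuum model of acetonitrile and of 15.5 kcal/mol in the SMD (solvation model based on density) continuum model of acetonitrile; that makes a shift of +1.8 kcal/mol. With 182 steps of this class counted, the shift of the barrier has +1.8 kcal/mol as its median and +1.3 kcal/mol to +2.3 kcal/mol as the span of eight in ten; this step is one of the counted; it lies within that span. Turning to a further step of this class, the barrier in the SMD model of acetonitrile is estimated as the one in the conductor-like model of acetonitrile plus 1.8 kcal/mol, the margin being 0.5 kcal/mol, the span's greatest distance from the median; the margin tells how well the one model's barrier can stand in for the other's, nothing on either model's accuracy. Put to this step, the rule gives 13.7 kcal/mol plus 1.8 kcal/mol, or 15.5 kcal/mol: to the tenth the barrier computed in the SMD model of acetonitrile; without the 1.8 kcal/mol of the rule the gap is 1.8 kcal/mol.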